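When this ring loses sulfur dioxide, what separates the route to the Z-alkene from the route to the E-alkene?

Let us start with the molecule and read the bonds off the drawing. It is a five-membered ring of one sulfur and four carbons, with two oxygens on the sulfur and a chlorophenyl group on one ring carbon. With labels, it is drawn as `O=[S:6]1(=O)[CH2:2][CH:1]=[CH:7][C@H:9]1c1cccc(Cl)c1` for the Z-alkene path and as `O=[S:6]1(=O)[CH2:2][CH:1]=[CH:7][C@@H:9]1c1cccc(Cl)c1` for the E-alkene path, and the two drawings carry opposite handedness at C9, the carbon that bears the aryl group. They are mirror images, and either enantiomer can take either path. Sulfur sits between C2 and C9, and the ring's double bond joins C1 and C7.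

Both paths make the same bond changes in the same step. C2-S6 and C9-S6 break, and `O=S=O` leaves. C2-C1 rises to a double bond, C7-C9 rises to a double bond, and C1-C7 drops to a single bond. The four carbons end up as an open chain running C2, C1, C7, C9, with the aryl group on the C9 end.

The fork lies in the geometry of the new C7-C9 double bond. The diene is `C=C/C=C\c1cccc(Cl)c1` on the Z-alkene path and `C=C/C=C/c1cccc(Cl)c1` on the E-alkene path.

That leaves three open questions. How far has sulfur moved from each carbon at the top of each path? How high is each barrier? Where do the two transition states differ?

Begin with the transition state of the Z-alkene path, and look at the two bonds to sulfur. The optimised structure there has lengths of 2.24 Å for C2-S6 and 2.47 Å for C9-S6 at the Z-alkene transition state. Now turn to the other transition state and the same two bonds. Here the calculation has lengths of 2.21 Å for C2-S6 and 2.42 Å for C9-S6 at the E-alkene transition state.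

Energies come next, and here unless something else is named, an energy here is an electronic energy at ωB97M-V/def2-TZVP on geometries from B3LYP-D3(BJ)/def2-SVP in the gas phase, and a barrier is counted from the reactant at its lowest located minimum. Taking the two paths in turn, going from the E-alkene path to the Z-alkene path raises the barrier in electronic energy above the reactant at its lowest located minimum at ωB97M-V/def2-TZVP//B3LYP-D3(BJ)/def2-SVP in the gas phase by 5.0 kcal/mol, from 29.5 kcal/mol to 34.5 kcal/mol. For the fork as a whole, the E-alkene path is favoured over the Z-alkene path, of the paths computed.

Where do the two structures part? Look at the bond from sulfur to the carbon with the aryl group: C9-S6 at the E-alkene transition state, 2.42 Å, is shorter than that bond at the Z-alkene transition state, 2.47 Å. To place each structure along its path, we need a measure of bond change, and by bond order is meant the Wiberg bond order in the IAO basis, at B3LYP-D3(BJ)/def2-SVP. On that footing, the transition state is central in both paths. What about the remaining measures of the two structures? The two paths are about the same in the C2-S6 distance, the mean share of their change in bond order that the two breaking bonds have made and the synchronicity, all at the transition state.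

Now look past the top of the pass, to sulfur dioxide and the diene as separate molecules. For these two end points, the reaction energy in electronic energy between the separate, relaxed molecules of the two sides at ωB97M-V/def2-TZVP//B3LYP-D3(BJ)/def2-SVP in the gas phase on the E-alkene path, 13.5 kcal/mol, is lower than that on the Z-alkene path, 15.8 kcal/mol.

One last look, with the method that produced the geometries: the barrier in electronic energy above the reactant at its lowest located minimum at B3LYP-D3(BJ)/def2-SVP in the gas phase on the Z-alkene path, 19.2 kcal/mol, is higher than that on the E-alkene path, 15.9 kcal/mol.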